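`CC[C@H:3](C(C)C)[C:7](=O)[CH:5]=[N+:6]=[N-:4]`

The bonds at stake, C3-C5, C3-C7 and C5-N6, all stand in the labelled reaction `CC[C@H:3](C(C)C)[C:7](=O)[CH:5]=[N+:6]=[N-:4]>>CC[C@H:3](C(C)C)[CH:5]=[C:7]=O.[N:6]#[N:4]`. On the left is one molecule, the diazo ketone `CC[C@@H:3]([C:7](=O)[CH:5]=[N+:6]=[N-:4])C(C)C`; on the right are two, the ketene `CC[C@@H:3]([CH:5]=[C:7]=O)C(C)C` and dinitrogen `[N:6]#[N:4]`. Reading the labels across the arrow, C3-C5 forms, C3-C7 breaks and C5-N6 breaks: one new bond and two lost ones.

The step drawn here, read from left to right, is a Wolff rearrangement.

Take the reacting atoms in turn. C7 is the carbonyl carbon of the reactant, and it carries the oxygen, C3 and C5. C5, on one side of it, carries one hydrogen and the diazo group. The inner nitrogen of that group, N6, bears the formal positive charge, and the terminal nitrogen, N4, bears the formal negative charge. C3, on the other side of the carbonyl carbon, is a stereocentre in the drawn reactant and in the drawn ketene. It carries a hydrogen, an ethyl group and an isopropyl group, and all three stay on C3 across the arrow. The one bond that changes at C3 is the bond to its fourth neighbour, which is C7 on the left and C5 on the right.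

The atoms around that change are rebonded as follows. C5 keeps its hydrogen, gives up N6 and gains C3 as a neighbour. C7 keeps its oxygen and gives up C3, which leaves it with two neighbours, C5 and the oxygen. C7-C5, a single bond in the reactant, rises to a double bond, and the carbon-oxygen double bond is drawn on both sides. N6-N4 is drawn as a double bond in the diazo group and as a triple bond in dinitrogen. All eight carbon atoms stay in one molecule, the two nitrogen atoms depart as a molecule of their own, and the formal charges of the diazo group are gone from the right-hand side.

How far have C3-C5, C3-C7 and C5-N6 come at the saddle point of the path joining these two ends?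

A bond's progress is the share made of its change in Wiberg bond order from end to end of the path; the energies, electronic, in the gas phase, at B3LYP-D3(BJ)/def2-SVP, count from the minimum at the reactant end of the path. The step has a barrier of 41.7 kcal/mol and a reaction energy of -22.2 kcal/mol. The saddle point in numbers: C3-C5 2.25 Å (bond order 0.17), C3-C7 1.61 Å (bond order 0.77) and C5-N6 2.09 Å (bond order 0.26). On the mean the three forming and breaking bonds have come 39% of their way at the saddle point; the 90 steps of its class computed alike show a median of 40%, eight of ten between 39% and 41%: this step lies at the lower edge of that span, within a point of its end. Up to a reaction energy of -23.2 kcal/mol, their median, these steps make up the more downhill half, with saddle points at a median of 40%; the other half at 40%: within a point of each other: in this class the two halves do not part; this step is of the less downhill half. Its class beside two others computed alike, in the order of their median reaction energies; each gives that median and the median of how far the bonds have come at the saddle points: 405 steps of the kind a 1,3-dipolar cycloaddition of a sulfine (a thiocarbonyl oxide) to an alkyne: -57.5 kcal/mol, 30%; this step's own class, 90 steps: -23.2 kcal/mol, 40%; 58 steps of the kind a 1,5-electrocyclisation of a vinyldiazo compound to a 3H-pyrazole: -2.4 kcal/mol, 41%. In this step's class the bonds have come within one point of the class's median in eight of ten or more of the steps: so much to allow for on a next step of the class. With the geometries unchanged, a better level, ωB97M-V/def2-TZVP, gives this step a barrier of 33.6 kcal/mol and a reaction energy of -32.2 kcal/mol. At ωB97M-V/def2-TZVP the median reaction energy for this step's class would be about -33 kcal/mol in place of -23.2 kcal/mol. At ωB97M-V/def2-TZVP the median reaction energy for the 1,3-dipolar cycloaddition of a sulfine to an alkyne would be about -50 kcal/mol in place of -57.5 kcal/mol. At ωB97M-V/def2-TZVP the median reaction energy for the 1,5-electrocyclisation of a vinyldiazo compound to a 3H-pyrazole would be about -9 kcal/mol in place of -2.4 kcal/mol.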